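`C=C[C:8]([CH:7]=[CH2:5])=[O:9].C1C[CH:3]=[CH:1]O1`

On seeing the two structures, the forecaster thought of a six-membered ring closure in which the enone would act as a four-atom unit made of three carbons and the carbonyl oxygen. The forecaster reasoned that the double bond of the cyclic enol ether would be fed by its ring oxygen, so that electrons should flow from it into the enone. It reasoned that C3 would be the nucleophilic carbon and that C5 would be the electrophilic end of the enone. From that polarisation the forecaster expected the two new bonds to develop unevenly within a single event. The carbon-carbon contact was expected to be the tighter of the two at the saddle point. The carbon-oxygen contact was expected to stay distinctly longer, since the forecaster judged O9 the weaker nucleophilic end and C1 the weaker electrophilic end. For the barrier the forecaster assumed that a polar path counted from a complex should give a value of middling height. The forecaster concluded that averaging one tight and one open contact would place the transition state in the central region of the path.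

What the drawn structures fix can be set down before any number. In the naming used from here on, partner A is `C=C[C:8](=[O:9])[CH:7]=[CH2:5]`, which bears C5, C7, C8 and O9, and partner B is `[CH:3]1=[CH:1]OCC1`, which bears C1 and C3. The whole change is `C=C[C:8]([CH:7]=[CH2:5])=[O:9].C1C[CH:3]=[CH:1]O1>>C=C[C:8]1=[CH:7][CH2:5][C@H:3]2CCO[C@H:1]2[O:9]1`. C5-C3 forms and O9-C1 forms, and the product `C=C[C:8]1=[CH:7][CH2:5][C@H:3]2CCO[C@H:1]2[O:9]1` carries the new ring fused to the oxygen ring that was already there. C7-C8 rises to a double bond, while C5-C7, C8-O9 and C3-C1 each drop to a single bond. One vinyl group on C8 takes no part. At the transition state the reacting atoms form a ring of six atoms, and the arrangement treated is the endo one.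

The geometry of the saddle point comes next. The optimised structure has a C5-C3 distance of 2.00 Å at the transition state. On this carbon-carbon separation, the forecast of 2.05 Å for C5-C3 was 0.05 Å too long, which counts as a hit. The second contact appears with an O9-C1 distance of 2.37 Å. The forecast of 2.55 Å for O9-C1 was 0.18 Å too long. For reference, the end of the path shows a C5-C3 distance of 1.53 Å at the product end of the path and an O9-C1 distance of 1.43 Å.

How the electrons are distributed at that geometry needs a convention: charges are IAO charges and bond orders are Wiberg bond orders in the IAO basis, at B3LYP-D3(BJ)/def2-SVP. Within it, the bond order of O9-C1 at the transition state, 0.18, is smaller than that of C5-C3, 0.49. The frontier orbitals of the isolated molecules bear on the direction of charge flow, and the gap from the HOMO of partner A to the LUMO of partner B at B3LYP-D3(BJ)/def2-SVP, 7.8 eV, is larger than the gap from the HOMO of partner B to the LUMO of partner A at B3LYP-D3(BJ)/def2-SVP, 3.5 eV. At the saddle point itself, partner A has taken up 0.29 e of charge at the transition state. The two atoms of the carbon-oxygen contact can be followed individually. O9 goes from a charge of -0.44 e on O9 at the reactant end of the path to a charge of -0.51 e on O9 at the transition state. Its counterpart C1 goes from a charge of 0.07 e on C1 at the reactant end of the path to a charge of 0.16 e on C1 at the transition state.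

The energies also need their convention, which is that the level is ωB97M-V/def2-TZVP//B3LYP-D3(BJ)/def2-SVP in the gas phase and the energies are given in electronic energy, unless something else is named; a barrier is counted from the complex of the two partners. The cost of deforming the two molecules is unevenly shared, in that the electronic distortion energy of partner A at B3LYP-D3(BJ)/def2-SVP in the gas phase, 15.1 kcal/mol, is larger than that of partner B, 8.4 kcal/mol. Against this stands an electronic interaction energy of -14.1 kcal/mol between the two distorted partners at the transition state at B3LYP-D3(BJ)/def2-SVP in the gas phase. The overall change along the path amounts to a -31.9 kcal/mol reaction energy in electronic energy between the minima at the two ends of the path at ωB97M-V/def2-TZVP//B3LYP-D3(BJ)/def2-SVP in the gas phase. A continuum description of the medium was also tried, and going from the gas phase to the SMD (solvation model based on density) continuum model of acetonitrile at B3LYP-D3(BJ)/def2-SVP, in electronic energy, moves the barrier, counted from the separated molecules, by 1.0 kcal/mol, which counts as about the same. The height of the saddle point depends on the functional chosen; one of the alternatives yields a barrier of 20.2 kcal/mol in electronic energy above the complex of the two partners at M06-2X/6-311+G(d,p)//B3LYP-D3(BJ)/def2-SVP in the gas phase. The reference treatment yields a barrier of 21.2 kcal/mol in electronic energy above the complex of the two partners at ωB97M-V/def2-TZVP//B3LYP-D3(BJ)/def2-SVP in the gas phase. Regarding that height, the blind forecast of 17.0 kcal/mol for the barrier in electronic energy above the complex of the two partners at ωB97M-V/def2-TZVP//B3LYP-D3(BJ)/def2-SVP in the gas phase was 4.2 kcal/mol too low.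

There remains the position of the saddle point along the path, judged by the bond orders. Individually, C5-C3 has covered 48% of the way to its product bond order at the transition state, whereas O9-C1 has covered 19% of the way to its product bond order. For the pair, the two forming bonds have made 34% of their change in bond order on average. As to where that leaves the transition state, the blind forecast that the transition state would be central does not hold: this is an early transition state.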